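For `CC(=O)[N-:9][N+:2](C)=[CH2:1].CCC[CH:5]=[CH2:6]>>CCC[C@@H:5]1[CH2:1][N:2](C)[N:9](C(C)=O)[CH2:6]1`, the two bonds to make are C1-C5 and N9-C6; no bond breaks outright, but C1-N2 drops to a single bond and C5-C6 drops to a single bond. The step drawn here, read from left to right, is a 1,3-dipolar cycloaddition of an azomethine imine to an alkene. The dipole is `CC(=O)[N-:9][N+:2](C)=[CH2:1]`. C1 is a methylene end, double-bonded to N2. N2 carries the formal plus charge and a methyl group, and it is joined to N9. N9 carries the formal minus charge and an acetyl group. The alkene is `CCC[CH:5]=[CH2:6]`, a terminal one: C6 is a methylene end with two hydrogens, and C5 has one hydrogen and a propyl chain. The product `CCC[C@@H:5]1[CH2:1][N:2](C)[N:9](C(C)=O)[CH2:6]1` has a new saturated five-membered ring with two adjacent nitrogens, and both formal charges are gone. C5 is now a stereocentre, bearing the propyl chain, one hydrogen, and ring bonds to C1 and C6. C1 and C6 are now ring methylenes, and N2 and N9 are neutral ring nitrogens. The geometries come from B3LYP-D3(BJ)/def2-SVP; the barriers, electronic energies in the gas phase, count from the separated molecules. At B3LYP-D3(BJ)/def2-SVP this step's barrier is 7.6 kcal/mol, at B3LYP-D3(BJ)/def2-TZVP 11.3 kcal/mol: a move by +3.7 kcal/mol. Eight of ten of the 97 steps of its class computed alike show a move between +3.5 kcal/mol and +5.0 kcal/mol, with a median of +4.2 kcal/mol: this step lies inside that span. Take the barrier at B3LYP-D3(BJ)/def2-SVP of a next step computed alike and add the median of its class; the barrier at B3LYP-D3(BJ)/def2-TZVP should lie within 0.8 kcal/mol of that: of the steps counted, eight of ten or more bear that out. With nothing added this step's barriers at B3LYP-D3(BJ)/def2-SVP and at B3LYP-D3(BJ)/def2-TZVP lie 3.7 kcal/mol apart; the sum with the median, 11.8 kcal/mol, is 0.5 kcal/mol off, within the allowance. This step is one of the 97 steps counted.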